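In `CN(C)/[CH:7]=[CH:9]/[O:4][CH2:8]/[CH:3]=[CH:5]\C` an oxygen, O4, links a vinyl part, C7 and C9, to an allyl part, C8, C3 and C5. C7 bears a dimethylamino group and C5 bears a methyl group on a cis double bond. In the product `CN(C)[C@H:7]([C@@H:5](C)[CH:3]=[CH2:8])[CH:9]=[O:4]` C9 and O4 make up an aldehyde, while C3 and C8 make up a vinyl group.

Which bonds must change? C7-C5 forms and O4-C8 breaks. C9-O4 rises to a double bond, as does C8-C3. C7-C9 drops to a single bond, as does C3-C5. The six reacting atoms form a ring at the transition state, and its shape is a boat.

How high would one expect the climb to be? The forecaster reasoned that the amino nitrogen on C7 pushes electron density through C9 toward O4, so that the loosening of O4-C8 should come easier than in an unsubstituted ether. The methyl group on C5 was expected to help slightly. The forecaster thought that the boat arrangement, with its two double bonds eclipsed and its substituents brought closer, would cost extra energy against a chair. For the reaction energy it reasoned that trading a carbon-carbon double bond for a carbonyl group should release energy, and that the lost conjugation of the nitrogen would take back a part of it.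

A convention comes before any energy: unless something else is named, an energy here is an electronic energy at ωB97M-V/def2-TZVP on geometries from B3LYP-D3(BJ)/def2-SVP in the gas phase, and a barrier is counted from the reactant at its lowest located minimum. For this saddle point the calculation finds a barrier of 35.0 kcal/mol in electronic energy above the reactant at its lowest located minimum at ωB97M-V/def2-TZVP//B3LYP-D3(BJ)/def2-SVP in the gas phase. The blind forecast of 29.0 kcal/mol for the barrier in electronic energy above the reactant at its lowest located minimum at ωB97M-V/def2-TZVP//B3LYP-D3(BJ)/def2-SVP in the gas phase lies 6.0 kcal/mol under the calculated value. Across the whole step there is a reaction energy in electronic energy between the separate, relaxed molecules of the two sides at ωB97M-V/def2-TZVP//B3LYP-D3(BJ)/def2-SVP in the gas phase that comes to -14.4 kcal/mol. On that quantity, the blind forecast of -15.0 kcal/mol for the reaction energy in electronic energy between the separate, relaxed molecules of the two sides at ωB97M-V/def2-TZVP//B3LYP-D3(BJ)/def2-SVP in the gas phase lies 0.6 kcal/mol under the calculated value and counts as a hit.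

What does the kind of energy do to the barrier? Zero-point energy is the vibrational energy that a molecule keeps even in its lowest vibrational state. With it included, the same saddle point has a barrier of 33.0 kcal/mol in electronic energy with zero-point energy above the reactant at its lowest located minimum at ωB97M-V/def2-TZVP//B3LYP-D3(BJ)/def2-SVP in the gas phase. The enthalpy comes next, with a barrier of 32.8 kcal/mol in enthalpy above the reactant at its lowest located minimum at ωB97M-V/def2-TZVP//B3LYP-D3(BJ)/def2-SVP in the gas phase. The harmonic free energy yields a barrier of 34.1 kcal/mol in free energy (harmonic, 1 atm) above the reactant at its lowest located minimum at ωB97M-V/def2-TZVP//B3LYP-D3(BJ)/def2-SVP in the gas phase. With the low modes treated separately one obtains a barrier of 33.6 kcal/mol in free energy (low modes after Grimme, 1 atm) above the reactant at its lowest located minimum at ωB97M-V/def2-TZVP//B3LYP-D3(BJ)/def2-SVP in the gas phase. At the other standard state stands a barrier of 34.1 kcal/mol in free energy (harmonic, 1 M) above the reactant at its lowest located minimum at ωB97M-V/def2-TZVP//B3LYP-D3(BJ)/def2-SVP in the gas phase.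

What do other levels make of the same geometries? Here with the saddle point and the minima on both sides kept as optimised at B3LYP-D3(BJ)/def2-SVP, the barrier in electronic energy above the reactant at its lowest located minimum in the gas phase comes to 25.1 kcal/mol at B3LYP-D3(BJ)/def2-SVP, 29.2 kcal/mol at B3LYP/6-31G(d), 23.7 kcal/mol at B3LYP-D3(BJ)/def2-TZVP, 31.8 kcal/mol at ωB97X-D/6-311+G(d,p) and 35.0 kcal/mol at ωB97M-V/def2-TZVP. Against the level of the geometry itself, going from B3LYP-D3(BJ)/def2-SVP to B3LYP/6-31G(d)//B3LYP-D3(BJ)/def2-SVP, in electronic energy in the gas phase, raises the barrier, counted from the reactant at its lowest located minimum, by 4.1 kcal/mol. With the wider basis, going from B3LYP-D3(BJ)/def2-SVP to B3LYP-D3(BJ)/def2-TZVP//B3LYP-D3(BJ)/def2-SVP, in electronic energy in the gas phase, lowers the barrier, counted from the reactant at its lowest located minimum, by 1.5 kcal/mol. Finally, going from B3LYP-D3(BJ)/def2-SVP to ωB97X-D/6-311+G(d,p)//B3LYP-D3(BJ)/def2-SVP, in electronic energy in the gas phase, raises the barrier, counted from the reactant at its lowest located minimum, by 6.7 kcal/mol.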